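`C[C:2](C)([OH:3])[NH:9][C:4](=O)O`

The bonds to be made and broken all run among C2, O3, C4 and N9 in `C[C:2](C)([OH:3])[NH:9][C:4](=O)O>>C[C:2](C)=[NH:9].O=[C:4](O)[OH:3]`. The steps of its class are taken from two public data sets and computed anew: those in which the same pattern of bonds between the same elements forms, breaks and changes in order.

The one molecule on the left is a carbamic acid with a substituent on its nitrogen. C4 is the acid carbon: it carries a double bond to one oxygen, a hydroxyl group, and N9. N9 bears one hydrogen and links C4 to C2. C2 carries no hydrogen; its four neighbours are two methyl groups, the hydroxyl oxygen O3, and N9. O3 bears one hydrogen. Every atom is neutral as drawn, in the reactant and in both products.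

Four bonds change in this one step. C4-O3 forms, a new bond from the hydroxyl oxygen of C2 to the acid carbon. N9-C4 breaks, and that parts the nitrogen from the acid carbon. C2-O3 breaks, and that takes the hydroxyl oxygen off C2. C2-N9 rises to a double bond. The hydrogen on O3 stays on O3, the hydrogen on N9 stays on N9, and no bond to hydrogen is made or broken as drawn.

At the saddle point the reacting atoms C2, O3, C4 and N9 form a ring of four atoms. The two methyl groups on C2, and the doubly bonded oxygen and the hydroxyl group on C4, stand outside that ring, and none of their bonds is among those that change.

One molecule gives two. The products are the imine of acetone, with C2 now bearing two methyl groups and N9, and carbonic acid, whose C4 now bears three oxygens, O3 among them.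

Electronic energies in the gas phase, barriers from the minimum at the reactant end of the path; both levels on geometries from B3LYP-D3(BJ)/def2-SVP. -0.2 kcal/mol: by so much this step's barrier moves from B3LYP/def2-SVP, 65.0 kcal/mol, to B3LYP-D3(BJ)/def2-SVP, 64.8 kcal/mol. The 143 steps of its class computed alike show -0.3 kcal/mol in the median for that change, eight of ten between -1.0 kcal/mol and +0.3 kcal/mol: this step lies inside that span. A small median move, -0.3 kcal/mol: what counts on a next step of this class computed alike is the allowance, 0.7 kcal/mol around the barrier at B3LYP/def2-SVP with the median added: it held in eight of ten or more of these steps. This step's own sum, 64.7 kcal/mol, misses its barrier at B3LYP-D3(BJ)/def2-SVP by 0.1 kcal/mol: within the allowance; without the median added the miss is 0.2 kcal/mol; this step is one of the 143 steps counted.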